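`C[C:8](O)([OH:2])[CH2:3][NH2:1]`

Let us draw the ring on the board: four reacting atoms, C8, O2, C3 and N1, in a ring of four at the transition state. The reaction as drawn is `C[C:8](O)([OH:2])[CH2:3][NH2:1]>>C[C:8](O)([NH2:1])[CH2:3][OH:2]`. On the left, C8 carries a methyl group, two hydroxyl groups and C3, and one of those hydroxyl oxygens is O2. C3 is a methylene carbon, and it carries the amino nitrogen N1. On the right, C8 still carries the methyl group, one hydroxyl group and C3, but now N1 sits on C8 and O2 sits on C3. So the amino group and a hydroxyl group have swapped carbons. N1 keeps both its hydrogens and O2 keeps its one.

Two bonds form, C8-N1 and C3-O2. Two bonds break, C8-O2 and C3-N1. These four bonds are the four sides of our ring, and each atom of the ring has one side that forms and one that breaks. C8 and C3 stay joined on both sides of the arrow.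

Two conventions go on the board now. Energies are given in electronic energy at B3LYP-D3(BJ)/def2-SVP in the gas phase, unless something else is named, and a barrier is counted from the minimum at the reactant end of the path. Bond orders are Wiberg bond orders in the IAO basis.

We walk along the path from the reactant end, with our eyes on C8 and on the two atoms it deals with, O2 and N1. 26% into the stretch of the path in which the bonds change, the electronic energy at B3LYP-D3(BJ)/def2-SVP in the gas phase stands at 64.3 kcal/mol above the minimum at the reactant end of the path; C8-N1 is 2.10 Å long (bond order 0.10), C3-O2 is 2.27 Å long (0.04), C8-O2 is 1.99 Å long (0.57), C3-N1 is 1.53 Å long (0.93).

Do the two bonds at C8 change together or one after the other? Along the path C8-N1 lags behind C8-O2. And at O2, where one bond goes and another comes, what is the sequence? Along the path C8-O2 changes before C3-O2.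

Where does the transition state lie? The transition state comes at 53% of the stretch of the path in which the bonds change. How far have the four bonds come by then, counted in bond order? The four forming and breaking bonds have made 50% of their change in bond order at the transition state, on average: by that measure (under 40% early, over 60% late) it is central; where it lies on the way, in per cent of the stretch, is another measure. At C3, which of its two bonds has moved further by the transition state? At the transition state, C3-N1 is further along than C3-O2.

How high does the saddle point stand? The calculation gives a barrier in electronic energy above the minimum at the reactant end of the path at B3LYP-D3(BJ)/def2-SVP in the gas phase that comes to 97.1 kcal/mol. Right beside it we write a barrier in electronic energy above the minimum at the reactant end of the path at ωB97M-V/def2-TZVP//B3LYP-D3(BJ)/def2-SVP in the gas phase that comes to 96.0 kcal/mol.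

Now we read all four sides of the ring at the saddle point, with C3 and N1 in view beside C8 and O2. 53% into the stretch of the path in which the bonds change, the electronic energy at B3LYP-D3(BJ)/def2-SVP in the gas phase stands at 97.1 kcal/mol above the minimum at the reactant end of the path; C8-N1 is 1.87 Å long (bond order 0.46), C3-O2 is 2.04 Å long (0.30), C8-O2 is 2.22 Å long (0.17), C3-N1 is 1.77 Å long (0.59). At 53% of that stretch the path is not yet at its end: the energy there lies 94.9 kcal/mol above the minimum at the product end of the path. The calculation finds a reaction energy of 2.2 kcal/mol in electronic energy between the minima at the two ends of the path at B3LYP-D3(BJ)/def2-SVP in the gas phase.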